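We start at the board with the step as drawn: `CC[C:9](=O)[O:1]/[CH:2]=[N:5]/c1ccc(C(=O)OC)cc1>>CC[C:9](=O)[N:5](c1ccc(C(=O)OC)cc1)[CH:2]=[O:1]`. The forecaster reasoned that the propanoyl group on O1 should travel to N5 in one passage, with the nitrogen lone pair adding to C9 while O1 departs. Let us read the drawing with that thought in mind. N5 carries the aryl ring with its ester group, and C2 is the carbon between O1 and N5. On the right, N5-C9 forms and O1-C9 breaks. C2-O1 rises to a double bond, and C2-N5 drops to a single bond, which leaves C2 as a formyl carbon. As drawn, from left to right, this step is a Mumm rearrangement.

The forecaster pictured a passage through a ring made of O1, C2, N5 and C9. It reasoned that such a ring should be costly because the angles at C9 would be badly compressed, and it reasoned that the overlap of the nitrogen lone pair with the carbonyl group would be only partly achieved. The forecaster argued that the ester-bearing aryl ring should make N5 a weaker nucleophile, which would raise the barrier further. The forecaster thought that the driving force toward the product would do little for the transition state itself. The forecaster guessed a figure for the barrier from these costs.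

The forecaster expected a balanced arrangement with a roughly tetrahedral C9. It reasoned that N5-C9 should be stretched relative to its final length, and it reasoned that O1-C9 should be stretched to a comparable degree. That balance should place the transition state centrally between reactant and product.

Now we turn to the calculation, and to the climb. Unless the sentence names something else, read every energy as free energy (harmonic, 1 atm) at B3LYP-D3(BJ)/def2-TZVP on geometries from B3LYP-D3(BJ)/def2-SVP in the gas phase and every barrier as measured from the minimum at the reactant end of the path. The calculation arrives at a barrier of 16.7 kcal/mol above the minimum at the reactant end of the path, in free energy (harmonic, 1 atm) at B3LYP-D3(BJ)/def2-TZVP//B3LYP-D3(BJ)/def2-SVP in the gas phase. The blind forecast of 33.0 kcal/mol for the barrier in free energy (harmonic, 1 atm) above the minimum at the reactant end of the path at B3LYP-D3(BJ)/def2-TZVP//B3LYP-D3(BJ)/def2-SVP in the gas phase lies 16.3 kcal/mol over the calculated value. For the step as a whole we write up a reaction energy that comes to -12.9 kcal/mol between the minima at the two ends of the path, in free energy (harmonic, 1 atm) at B3LYP-D3(BJ)/def2-TZVP//B3LYP-D3(BJ)/def2-SVP in the gas phase.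

Let us look at the geometry next, taking the breaking bond. It enters with O1-C9 at 1.41 Å at the reactant end of the path. Next comes O1-C9 at 1.84 Å at the transition state. The forecast of 1.80 Å for O1-C9 is 0.04 Å shorter than the calculated value and counts as a hit. Now the new bond, where we write up N5-C9 at 1.43 Å at the product end of the path. Beside it goes N5-C9 at 1.95 Å at the transition state. The forecast of 1.75 Å for N5-C9 is 0.20 Å shorter than the calculated value.

One convention belongs on the board here: bond orders are Wiberg bond orders in the IAO basis and charges are IAO charges, at B3LYP-D3(BJ)/def2-SVP. How far have the bonds come? The optimised saddle point has a bond order of 0.39 for N5-C9 at the transition state and a bond order of 0.41 for O1-C9. Around C2 we find a bond order of 1.39 for C2-O1 and a bond order of 1.50 for C2-N5. N5-C9 has made 37% of its change in bond order, and O1-C9 has made 55% of its change in bond order. The motion across the saddle comes with a single imaginary frequency of 327i cm-1. Of the stretching of the two forming and breaking bonds in the imaginary mode, N5-C9 makes up 37%, and of the stretching of the two forming and breaking bonds in the imaginary mode, O1-C9 makes up 63%. The two forming and breaking bonds have made 46% of their change in bond order on average at the transition state. We also note a synchronicity of 0.80 at the transition state. The blind forecast that the transition state would be central holds: the saddle point is central.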